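Which groups sit on the reacting atoms in `c1ccc([C:6]#[N+:1][CH2-:5])cc1.COCC[C:3]#[CH:7]>>COCC[C:3]1=[CH:7][C:6](c2ccccc2)=[N:1][CH2:5]1`? On the left, a phenyl ring stands on C6, and C5 is a methylene end. On the alkyne, C7 carries one hydrogen and C3 carries a methoxyethyl chain.

As drawn, from left to right, this step is a 1,3-dipolar cycloaddition of a nitrile ylide to an alkyne.

What are the two molecules on the left? The nitrile ylide is a chain of three atoms, C6, N1 and C5, neutral overall, with a formal positive charge on N1 and a formal negative charge on C5. A triple bond joins its carbon and nitrogen at the phenyl end. The alkyne is an uncharged molecule, and its triple bond is C7-C3, at the end of its carbon chain.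

What stands on the right? There is one uncharged molecule, built around a five-membered ring of C3, C7, C6, N1 and C5, with nitrogen as its one heteroatom. The formal charges on N1 and C5 are gone.

Which bonds are new? Two bonds form. C6-C7 forms between the phenyl-bearing end of the ylide and the hydrogen-bearing alkyne carbon. C5-C3 forms between the methylene end and the alkyne carbon that carries the chain.

Which bonds are lost? No bond breaks in the drawing. C7-C3 drops to a double bond, and the carbon-nitrogen triple bond of the ylide stands as a double bond in the ring.

In this class two molecules become one; both reaction energies are differences between the separate, relaxed molecules of the two sides, product side less reactant side; the level is B3LYP-D3(BJ)/def2-SVP in the gas phase, for geometries and harmonic frequencies too; 298.15 K, every species an ideal gas at 1 atm. In electronic energy the reaction energy is -94.7 kcal/mol, in free energy -75.3 kcal/mol: this step's correction comes to +19.4 kcal/mol. By itself the entropy term is +15.1 kcal/mol: of two molecules' translation and rotation only one molecule's is left in the product; beside the entropy term stands +4.3 kcal/mol of zero-point energy and thermal enthalpy. Over 22,021 computed steps of every class in which two molecules become one (up to 28 non-hydrogen atoms), the corrections have their median at +18.1 kcal/mol; +16.1 kcal/mol to +19.7 kcal/mol holds four in five; without a class to go by, the estimate is the electronic reaction energy plus 18.1 kcal/mol, give or take 2.0 kcal/mol. That margin comes from the classes counted, most of them cycloadditions, and does not hold for every class: many steps that join two molecules add only about 15 kcal/mol. For the 296 steps counted in this class alone the correction has a median of +19.5 kcal/mol and spans +18.7 kcal/mol to +20.5 kcal/mol in four cases of five; this step's own correction lies inside that range. On a further step of the class the estimate of the reaction energy in free energy is its electronic reaction energy plus 19.5 kcal/mol, give or take 1.0 kcal/mol, as far as that range reaches from the median; both margins are on the correction between the two kinds of energy, neither on the level's own error. This step by the coarser rule: -76.6 kcal/mol, against -75.3 kcal/mol from the calculation, a gap of 1.3 kcal/mol, inside that rule's margin of 2.0 kcal/mol. With the class's median instead, -94.7 kcal/mol plus 19.5 kcal/mol makes -75.2 kcal/mol, 0.1 kcal/mol away from the computed -75.3 kcal/mol, inside the class's margin of 1.0 kcal/mol; of the two the class's rule lands nearer.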